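Let me fix the step as drawn: `c1cc(C(F)(F)F)cnc1-c1cccc(c1)COc1c2cc(o[c:7]2[cH:2][c:3](c1)OC)-c1cn2nc(OC)sc2n1.[CH3:8]>>[c:7]12[C@@H:2]([CH3:8])[C:3](OC)C=C(c2cc(o1)-c1cn2c(n1)sc(OC)n2)OCc1cccc(-c2ccc(C(F)(F)F)cn2)c1`.

The forecaster thought of a methyl radical adding to a ring carbon of the benzene part of the benzofuran. The drawing shows an addition of a small carbon radical to a ring carbon of a six-membered aromatic ring.

Now I read the drawing for myself. C2 is the ring carbon that takes the methyl carbon C8. C2-C8 forms, and no bond breaks in the drawing. C2 sits between C3, which carries a methoxy group, and C7, which carries the furan oxygen. In the product C2 holds C8 and its hydrogen. C3-C2 and C7-C2 are both single bonds in the drawn product. The odd electron is drawn on C3.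

Now the forecast, step by step. The forecaster reasoned that the six-membered ring would give up its aromatic stabilisation. It thought that this loss would be the main source of the barrier. The forecaster expected the odd electron of the adduct to spread onto C3, C7 and the para carbon with the benzyloxy group. All three positions would carry oxygen donors, and that should help a little at the saddle point. The forecaster mistakenly argued that the furan and the attached heteroaryl group would add further delocalisation, though the furan double bond that carries this group joins the ring meta to C2 and is only cross-conjugated with the radical. It judged the benzene ring of a benzofuran to be somewhat less aromatic than benzene itself. The forecaster reasoned that a weakly nucleophilic methyl radical would get no polar help from an electron-rich ring. It concluded that these effects would largely offset each other and that the barrier would lie slightly below that of benzene. It expected an early transition state with a long forming bond.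

That is the forecast. I turn to the numbers.

Energy comes first: numbers mean gas-phase electronic energy, counted from the separate molecules. The neural network potential OrbMol v2 gave both energies and geometries.

How high is the step? The calculation puts it at a barrier of 10.1 kcal/mol. The blind forecast of 7.5 kcal/mol for the barrier came out 2.6 kcal/mol too low. One starting conformer stands behind the barrier.

Next, the balance of the two sides. For that I get a reaction energy of -16.0 kcal/mol between the isolated, relaxed molecules of the two sides.

Now the geometry, ring bonds at C2 to begin with. One ring bond shows C3-C2 at 1.38 Å at the start of the path, C3-C2 measuring 1.41 Å at the saddle and C3-C2 measuring 1.51 Å at the product end. The other ring bond shows C7-C2 at 1.39 Å at the path's start, C7-C2 measuring 1.41 Å at the saddle point and C7-C2 measuring 1.48 Å at the product end.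

Then I turn to the new bond. For it I find C2-C8 of length 1.54 Å in the path's last minimum and C2-C8 measuring 2.16 Å at the saddle. The guess of 2.28 Å for C2-C8 was 0.12 Å too long. The potential imitates ωB97M-V/def2-TZVPD. To match DFT on like steps, the energy of the separated reactants was raised by four tenths of a kcal/mol.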